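`C[C@@H:2]1[C:4](=O)[O:8][CH2:9]1`

The single change between the two structures is the group on C2: a methyl group in `C[C@H]1COC1=O`, an amino group in `N[C@H]1COC1=O`. Everything else in the four-membered ring is the same. The labelled reaction of the methyl member is `C[C@@H:2]1[C:4](=O)[O:8][CH2:9]1>>C[CH:2]=[C:4]=O.[O:8]=[CH2:9]`. C2 belongs to the reacting ring of four atoms. In each member C2-C9 breaks and O8-C4 breaks, and the ring comes apart into formaldehyde and a substituted ketene. The varied group therefore sits directly on an atom that gives up a bond. It is one atom removed from C4 and from C9, and two from O8.

What does the exchange do to the barrier? Which of the two breaking bonds responds to it at the transition state, and where does the step end in energy?

For the energies a convention is needed: energies are given in electronic energy at ωB97M-V/def2-TZVP//B3LYP-D3(BJ)/def2-SVP in the gas phase, unless something else is named, and a barrier is counted from the minimum at the reactant end of the path. At this level of theory, from the methyl member to the amino member the barrier goes down by 2.0 kcal/mol, from 60.7 kcal/mol to 58.7 kcal/mol.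

The group stands on C2. C2-C9 is the bond to ask about at the outset. For its length the calculation gives that C2-C9 at the transition state of the methyl member, 2.30 Å, is shorter than that bond at the transition state of the amino member, 2.54 Å. How far has the bond order of this bond changed at that point? Here bond orders are Wiberg bond orders in the IAO basis, at B3LYP-D3(BJ)/def2-SVP. By this count, the share of its change in bond order that C2-C9 has made at the transition state of the methyl member, 67%, is smaller than that at the transition state of the amino member, 80%.

The other breaking bond, O8-C4, has no atom that carries the varied group. According to the calculation, the two members are about the same in the O8-C4 distance and the share of its change in bond order that O8-C4 has made, all at the transition state.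

Within the methyl member alone the calculation finds that at the transition state of the methyl member, C2-C9 and O8-C4 are about equally far along. For the amino member the two values stand side by side: C2-C9 stands at 80% of its change in bond order at the transition state of the amino member, and O8-C4 stands at 64% of its change in bond order. On the position along the path, the calculation gives that the transition state is late in both members.

The end of the step remains. At this level, the reaction energy in electronic energy between the minima at the two ends of the path at ωB97M-V/def2-TZVP//B3LYP-D3(BJ)/def2-SVP in the gas phase for the amino member, 39.8 kcal/mol, is higher than that for the methyl member, 34.5 kcal/mol.

What comes with the barrier of the amino member in this pair? In this pair the lower barrier at ωB97M-V/def2-TZVP goes with the longer C2-C9 distance at the transition state. Now the reaction energies. In this pair the lower barrier goes with the higher reaction energy between the minima at the two ends of the path.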